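`CC(C)(C)[CH2:6]/[CH:3]=[CH:9]\[CH:10]=[CH:7]/[CH:8]=[CH2:5]>>CC(C)(C)/[CH:6]=[CH:3]/[CH:9]=[CH:10]\[CH:7]=[CH:8]/[CH3:5]`

`Fc1ccc([CH2:6]/[CH:3]=[CH:9]\[CH:10]=[CH:7]/[CH:8]=[CH2:5])cc1>>Fc1ccc(/[CH:6]=[CH:3]/[CH:9]=[CH:10]\[CH:7]=[CH:8]/[CH3:5])cc1`

As drawn, from left to right, either reaction is a [1,7]-sigmatropic hydrogen shift.

One change separates the two structures: the group on C6, a tert-butyl group in the tert-butyl member and a 4-fluorophenyl group in the 4-fluorophenyl member. The rest of the drawing is shared. Each molecule is an open chain of seven carbons, running C6, C3, C9, C10, C7, C8, C5, with double bonds at C3-C9, C10-C7 and C8-C5, and C5 as a terminal methylene. C6 is the saturated carbon at the other end of the chain, and it carries H6 and the varied group. The tert-butyl group joins C6 through its quaternary carbon, the 4-fluorophenyl group through the ring carbon opposite the fluorine. In both reactions the H6-C6 bond breaks and the H6-C5 bond forms. C6-C3, C9-C10 and C7-C8 each rise to a double bond, while C3-C9, C10-C7 and C8-C5 each drop to a single bond. The varied group therefore sits directly on an atom that loses a bond, at the opposite end of the chain from C5. Each product is again a conjugated triene, now with the varied group on an alkene carbon and C5 as a methyl end.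

A barrier means, for both members, the height above the reactant at its lowest located minimum; no lower barrier is named where the two lie within 1.0 kcal/mol; all barriers here are electronic energies in the gas phase; the geometries come from B3LYP-D3(BJ)/def2-SVP for both levels.

The barriers at B3LYP-D3(BJ)/def2-SVP are 21.4 kcal/mol for the tert-butyl member and 18.2 kcal/mol for the 4-fluorophenyl member; between the two lies a gap of 3.2 kcal/mol, the 4-fluorophenyl member being the lower.

At B3LYP-D3(BJ)/def2-TZVP the barrier is 23.5 kcal/mol for the tert-butyl member and 20.4 kcal/mol for the 4-fluorophenyl member, a gap of 3.1 kcal/mol with the 4-fluorophenyl member as the lower.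

Set against B3LYP-D3(BJ)/def2-SVP, B3LYP-D3(BJ)/def2-TZVP moves the tert-butyl member's barrier by +2.1 kcal/mol and the 4-fluorophenyl member's by +2.2 kcal/mol; taken as the 4-fluorophenyl member's barrier less the tert-butyl member's, the gap is -3.2 kcal/mol at B3LYP-D3(BJ)/def2-SVP and -3.1 kcal/mol at B3LYP-D3(BJ)/def2-TZVP, a move of 0.1 kcal/mol.

Taking the counted pairs of the class together, 164 pairs of 66 reactions, the same change of level moves a barrier by 2.1 kcal/mol in the median and a pair's gap by 0.2 kcal/mol, sizes without sign; eight of ten gaps move by 0.4 kcal/mol or less; of the 102 pairs whose gap is called at B3LYP-D3(BJ)/def2-SVP, the order at B3LYP-D3(BJ)/def2-TZVP is the same in 89, the reverse in none and too close to call in 13; this pair is one of those counted.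

When a further pair of the class is taken up, what the gap is at B3LYP-D3(BJ)/def2-SVP serves as the estimate at B3LYP-D3(BJ)/def2-TZVP, and eight of ten stay within 0.4 kcal/mol of that; against a gap's 0.2 kcal/mol, a barrier's own median move is 2.1 kcal/mol: twice as much or more; how true either level is lies outside these numbers.

Worked on this pair: a move of 0.1 kcal/mol, within the allowance of 0.4 kcal/mol; the order of the two holds, with the 4-fluorophenyl member the lower at B3LYP-D3(BJ)/def2-SVP as at B3LYP-D3(BJ)/def2-TZVP.

How often such an estimate holds was counted on some computed cases of the class; for further cases it may hold less often.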